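Let us begin at the reactant end of the path, with every bond still as it is drawn. You have one molecule, `C=[CH:8][O:9][CH2:5][O:7]C(C)(C)O`. Read its chain with me. A vinyl group ends in the carbon C8. C8 carries the oxygen O9. O9 is joined to the methylene carbon C5, and C5 is joined to a second oxygen, O7. Beyond O7 sits a carbon with two methyl groups and a hydroxyl group; that part of the molecule is the same on both sides of the arrow.

Now look at the products, `C=[CH:8][O:7]C(C)(C)O` and `[O:9]=[CH2:5]`. What has happened? The methylene carbon has left with O9 as formaldehyde, and the vinyl carbon is now bound to O7. So you can list the changes from the drawings alone. C8-O7 forms. C8-O9 breaks. C5-O7 breaks. C5-O9 rises to a double bond. The four atoms C8, O9, C5 and O7 are all the reacting atoms there are, and at the transition state they form a ring of four atoms.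

That leaves you with questions that no drawing answers. How high is the barrier? Where on the path does the transition state lie? And do C8-O7 and C5-O7 change together or one after the other?

Two conventions are needed for the walk along the path. For the bonds, by bond order is meant the Wiberg bond order in the IAO basis. For the heights, energies are given in electronic energy at B3LYP-D3(BJ)/def2-SVP in the gas phase, unless something else is named, and a barrier is counted from the minimum at the reactant end of the path.

Take a point near the start of the stretch and look at the gap between C8 and O7, and at the two bonds that are to break. In the calculation, at 2% of the stretch of the path in which the bonds change the electronic energy at B3LYP-D3(BJ)/def2-SVP in the gas phase is 28.7 kcal/mol above the minimum at the reactant end of the path, with C8-O7 at 2.07 Å (bond order 0.08), C8-O9 at 1.42 Å (0.96), C5-O7 at 1.40 Å (0.96).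

Where do you look next? At the top of the profile, and at the same three contacts again. The computed path shows that at 46% of that stretch the energy is 71.1 kcal/mol, with C8-O7 at 1.62 Å (bond order 0.67), C8-O9 at 1.83 Å (0.44), C5-O7 at 1.55 Å (0.72). Set these lengths and bond orders beside those of the point you saw a moment ago and read the differences for yourself, bond by bond.

So how high is the climb? The path's own answer is a barrier of 71.1 kcal/mol in electronic energy above the minimum at the reactant end of the path at B3LYP-D3(BJ)/def2-SVP in the gas phase. On the same geometries, the second method returns a barrier of 70.8 kcal/mol in electronic energy above the minimum at the reactant end of the path at ωB97M-V/def2-TZVP//B3LYP-D3(BJ)/def2-SVP in the gas phase.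

And how does the saddle point sit among the bond changes? Here judged by how far the bond changes have come, the transition state is central.

One question is still open, the one about O7. This oxygen takes part in two of the changes: it is the atom that C8 picks up and the atom that C5 lets go. Does it give up the one partner while it takes on the other? As for that sequence, along the path C5-O7 lags behind C8-O7.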